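`Fc1ccc([CH2:3]/[CH:11]=[CH:6]\[CH:4]=[CH:5]/[CH:1]=[CH2:7])cc1>>Fc1ccc(/[CH:3]=[CH:11]/[CH:6]=[CH:4]\[CH:5]=[CH:1]/[CH3:7])cc1`

`COC(OC)[CH2:3]/[CH:11]=[CH:6]\[CH:4]=[CH:5]/[CH:1]=[CH2:7]>>COC(OC)/[CH:3]=[CH:11]/[CH:6]=[CH:4]\[CH:5]=[CH:1]/[CH3:7]`

Taken from left to right as drawn, the one reaction is a [1,7]-sigmatropic hydrogen shift and so is the other.

One group separates the two reactions: the 4-fluorophenyl member carries a 4-fluorophenyl group on C3, and the dimethoxymethyl member carries a dimethoxymethyl group there, a carbon with two methoxy groups on it. On the left-hand side of each reaction stands an open chain of seven carbons, running C3, C11, C6, C4, C5, C1, C7, with three double bonds along it and a methylene end at C7. On the right-hand side stands the same chain of seven carbons, now ending in a methyl group at C7. Both members change the same bonds between the same named atoms. H3-C7 is the new bond on the right-hand side, and H3-C3 is lost. C3-C11, C6-C4 and C5-C1 each rise to a double bond, while C11-C6, C4-C5 and C1-C7 each drop to a single bond. The changed group sits directly on C3, an atom whose bonds change, on both sides. On the left-hand side, C3 holds the group, H3 and one further hydrogen. On the right-hand side, C3 holds the group and one hydrogen.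

A reaction energy is, for both members, the difference between the reactant and the product, each at its lowest located minimum, left-hand side subtracted from right-hand side; the four numbers rest on the structures optimised at B3LYP-D3(BJ)/def2-SVP; two reaction energies within 1.0 kcal/mol of each other are too close to call; otherwise the more negative one is named as the lower; neither the kind of energy nor the medium changes: each number is an electronic reaction energy in the gas phase.

The 4-fluorophenyl member's reaction energy at B3LYP/def2-SVP amounts to -8.7 kcal/mol, the dimethoxymethyl member's to -3.0 kcal/mol: a difference of 5.7 kcal/mol, and the 4-fluorophenyl member lies lower.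

The reaction energies at B3LYP-D3(BJ)/def2-SVP are -7.8 kcal/mol (the 4-fluorophenyl member) and -1.0 kcal/mol (the dimethoxymethyl member); the two differ by 6.8 kcal/mol, with the 4-fluorophenyl member the lower.

The difference, the dimethoxymethyl member's reaction energy less the 4-fluorophenyl member's, is what a formal exchange would cost or give: the dimethoxymethyl member's reaction forwards together with the 4-fluorophenyl member's backwards.

Between B3LYP/def2-SVP and B3LYP-D3(BJ)/def2-SVP the shifts in reaction energy are +0.9 kcal/mol for the 4-fluorophenyl member, +2.0 kcal/mol for the dimethoxymethyl member; the difference reads +5.7 kcal/mol at B3LYP/def2-SVP and +6.8 kcal/mol at B3LYP-D3(BJ)/def2-SVP and so changes by 1.1 kcal/mol.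

For 164 pairs from 66 reactions of the class, a pair's difference changes by a median of 0.3 kcal/mol, against 1.1 kcal/mol for a reaction energy alone, both as sizes; in eight pairs out of ten the change is 0.7 kcal/mol or less; a lower member can be named at B3LYP/def2-SVP in 92 pairs: at B3LYP-D3(BJ)/def2-SVP the same member is lower in 82, the other in none, and the call is too close in 10; this pair was itself counted.

On a further pair from this class, no correction is applied: the difference at B3LYP/def2-SVP is taken over at B3LYP-D3(BJ)/def2-SVP, and eight times out of ten that misses by 0.7 kcal/mol or less; the ranking is kept in 82 of 92 ranked pairs; the 0.3 kcal/mol of a difference compares with 1.1 kcal/mol for a reaction energy on its own: at least double; the counts compare one setting with the other and give no verdict on either level.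

In this pair the difference changes by 1.1 kcal/mol, outside the rule's 0.7 kcal/mol; the 4-fluorophenyl member stays the lower member, at B3LYP/def2-SVP and at B3LYP-D3(BJ)/def2-SVP.

How often such an estimate holds was counted on some computed cases of the class; for further cases it may hold less often.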